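I take the drawing as it stands: `C[C:6](=[O:8])[C:10](c1ccco1)=[C:4]=[O:1].C[CH:5]=[O:7]>>C[C:6]1=[C:10](c2ccco2)[C:4](=[O:1])[O:7][C@H:5](C)[O:8]1`. C10 carries a furan ring and an acetyl group. The carbonyl carbon of that group is C6, and its oxygen is O8. C10 is double-bonded to C4, and C4 is double-bonded to O1. In the other molecule, C5 carries a methyl group and a hydrogen and is double-bonded to O7.

I list the bonds now. Two bonds form: O8-C5 and C4-O7. C5-O7 drops to a single bond. O8-C6 drops to a single bond. C10-C4 drops to a single bond. C6-C10 rises to a double bond. The new ring in `CC1=C(c2ccco2)C(=O)O[C@H](C)O1` has six atoms.

The step drawn here, read from left to right, is a [4+2] cycloaddition of an alpha-oxoketene with a carbonyl compound to a 1,3-dioxin-4-one.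

The forecaster reasoned that C4 was strongly electrophilic and ready to take the lone pair of O7. The forecaster reasoned that O8 would then attack C5 as an enolate-like oxygen. It expected a single transition state with C4-O7 clearly ahead and O8-C5 only beginning. Ring closure should follow smoothly once the first bond was advanced, and the forecaster concluded that the path would run in one stage. The forecaster argued that a quite exothermic reaction should pass an early transition state. The forecaster reasoned that the furyl group would temper the ketene and that the acetyl group would enhance its electrophilicity; it reasoned that the barrier should be set by this balance.

Now I go to the calculation. The level is B3LYP-D3(BJ)/def2-SVP in the gas phase and the energies are given in electronic energy, unless something else is named; a barrier is counted from the complex of the two partners. The charges are IAO charges and the bond orders are of Wiberg's kind, in the IAO basis.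

I fix my eye on O8-C5 and C4-O7. At 24% of the stretch of the path in which the bonds change the electronic energy at B3LYP-D3(BJ)/def2-SVP in the gas phase is 7.9 kcal/mol above the complex of the two partners, with O8-C5 at 2.32 Å (bond order 0.09), C4-O7 at 2.19 Å (0.15).

Where does the transition state lie? The transition state lies at 35% of the stretch of the path in which the bonds change. The blind forecast that the transition state would be early holds: the two forming bonds have made 18% of their change in bond order at the transition state, on average: by that measure (under 40% early, over 60% late) it is early; where it lies on the way, in per cent of the stretch, is another measure.

How high is that saddle point? The calculation gives a barrier of 11.0 kcal/mol in electronic energy above the complex of the two partners at ωB97M-V/def2-TZVP//B3LYP-D3(BJ)/def2-SVP in the gas phase. Beside it stands a barrier of 8.2 kcal/mol in electronic energy above the complex of the two partners at B3LYP-D3(BJ)/def2-SVP in the gas phase. The blind forecast of 15.0 kcal/mol for the barrier in electronic energy above the complex of the two partners at B3LYP-D3(BJ)/def2-SVP in the gas phase came out 6.8 kcal/mol too high.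

In what sequence do O8-C5 and C4-O7 change? The blind forecast that C4-O7 would change before O8-C5 along the path has the numbers leaning in its favour: they put C4-O7 ahead, though not by enough on every measure for a firm call.

I return to C4-O7 and O8-C5. At 50% of the stretch of the path in which the bonds change the electronic energy at B3LYP-D3(BJ)/def2-SVP in the gas phase is 6.9 kcal/mol above the complex of the two partners, with O8-C5 at 2.06 Å (bond order 0.28), C4-O7 at 1.86 Å (0.39). The point at 50% of that stretch is not the path's end: its energy stands 34.0 kcal/mol above the minimum at the product end of the path. The whole step has a -27.1 kcal/mol reaction energy in electronic energy between the minima at the two ends of the path at B3LYP-D3(BJ)/def2-SVP in the gas phase.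

How many stages does the path have? The blind forecast that the path would run in one stage holds: the path runs in one stage.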